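The reactant `C[c:9]1[n:8][nH:2][c:4](=O)[o:6]1` is a ring of five atoms. C9 carries a methyl group and sits between the ring nitrogen N8 and the ring oxygen O6. C4 carries an oxygen outside the ring and sits between O6 and N2, and N2 bears a hydrogen. With labels the step is written `C[c:9]1[n:8][nH:2][c:4](=O)[o:6]1>>C[C-:9]=[N+:8]=[NH:2].O=[C:4]=[O:6]`.

Which bonds must go? N2-C4 breaks and C9-O6 breaks. That cuts the ring into two fragments, `C[C-]=[N+]=N` and `O=C=O`. The five reacting atoms are the ring atoms themselves.

What would one expect for the height of the climb? The forecaster reasoned that a stabilised heterocycle has to be taken apart. It reasoned that two ring bonds have to be cleaved, one of them an amide-like bond between nitrogen and a carbonyl carbon. It therefore expected a demanding barrier, in spite of the stable carbon dioxide that is released.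

What would one expect for the sequence? The forecaster judged the two bonds to be unequal. It reasoned that stretching C9-O6 would push electron density onto C9, where the neighbouring pair of nitrogens and the methyl group could take it up, but that reasoning is mistaken: the bond is polarised toward O6, and a methyl group is a donor, not an acceptor. N2-C4 was thought to be the stiffer bond because of its amide conjugation. C9-O6 should therefore lengthen first, with N2-C4 expected to follow as C4 straightens toward the linear fragment.

What would one expect for the place of the saddle point and the form of the path? The forecaster argued that the ring would lose its stabilisation before the new cumulated bonds are complete. It also assumed that the products would lie near the reactant in energy or moderately below it. It concluded that the transition state should then stand close to the fragments, though it was mistaken to lean on those assumed energies, which by Hammond's postulate would point to a central or early transition state. The forecaster pictured one smooth passage over one saddle point, and it expected no intermediate plateau.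

Two conventions come ahead of the numbers. For the energies, unless something else is named, an energy here is an electronic energy at B3LYP-D3(BJ)/def2-SVP in the gas phase, and a barrier is counted from the minimum at the reactant end of the path. For the electronic structure, the charges are IAO charges and the bond orders are of Wiberg's kind, in the IAO basis.

Now along the path, with an eye on both ring bonds near the middle of the stretch. The calculation gives a point there: at 49% of the stretch of the path in which the bonds change the electronic energy at B3LYP-D3(BJ)/def2-SVP in the gas phase is 53.0 kcal/mol above the minimum at the reactant end of the path, with N2-C4 at 1.57 Å (bond order 0.75), C9-O6 at 2.30 Å (0.24).

How high is the top? The calculation gives a barrier of 54.2 kcal/mol in electronic energy above the minimum at the reactant end of the path at B3LYP-D3(BJ)/def2-SVP in the gas phase. On the same geometries it gives a barrier of 58.3 kcal/mol in electronic energy above the minimum at the reactant end of the path at ωB97M-V/def2-TZVP//B3LYP-D3(BJ)/def2-SVP in the gas phase. On the height, the blind forecast of 40.0 kcal/mol for the barrier in electronic energy above the minimum at the reactant end of the path at B3LYP-D3(BJ)/def2-SVP in the gas phase came out 14.2 kcal/mol too low.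

Where does the top lie? In the calculation the transition state lies at 60% of the stretch of the path in which the bonds change. On its position, the blind forecast that the transition state would be late holds: judged by how far the bond changes have come, the transition state is late.

What is left of the ring beyond the top? The thing to look at is the link between N2 and C4. The calculation gives at 75% of the stretch of the path in which the bonds change the electronic energy at B3LYP-D3(BJ)/def2-SVP in the gas phase is 52.5 kcal/mol above the minimum at the reactant end of the path, with N2-C4 at 1.86 Å (bond order 0.40), C9-O6 at 2.62 Å (0.04).

Do the two bonds go as a pair or one by one? In the calculation C9-O6 is half changed at 31% of the stretch of the path in which the bonds change, and N2-C4 is half changed at 62% of that stretch. On the sequence, the blind forecast that C9-O6 would change before N2-C4 along the path holds: along the path N2-C4 lags behind C9-O6.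

Does the path pause anywhere? On its form, the forecast that the path would run in one stage holds: the path has a single stage.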